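`O=[C:4]=[C:1](F)F.CC[C:7]#[C:8]C(=O)OC`

Which bonds have to be made and broken among C1, C4, C7 and C8 in `O=[C:4]=[C:1](F)F.CC[C:7]#[C:8]C(=O)OC>>CC[C:7]1=[C:8](C(=O)OC)[C:1](F)(F)[C:4]1=O`?

The step drawn here, read from left to right, is a [2+2] cycloaddition of a ketene with an alkyne to a cyclobutenone.

Two bonds have to be made, C1-C8 and C4-C7. Nothing has to break: the drawing shows two further bonds that change their order. Take the two molecules one at a time. The ketene, `O=[C:4]=[C:1](F)F`, is a row of three heavy atoms joined by two double bonds: oxygen, then C4, then C1. Its end carbon C1 carries two fluorine atoms. The alkyne, `CC[C:7]#[C:8]C(=O)OC`, has its triple bond between C7 and C8, with an ethyl group on C7 and a methyl ester group on C8. The new bond C1-C8 joins the fluorine-bearing end of the ketene to the ester-bearing end of the alkyne. The new bond C4-C7 joins the central carbon of the ketene to the ethyl-bearing end of the alkyne. Meanwhile C1-C4 drops to a single bond, and C7-C8 drops to a double bond. What is new in the product, `CC[C:7]1=[C:8](C(=O)OC)[C:1](F)(F)[C:4]1=O`, is a four-membered ring of carbon atoms: C4 is now a ring ketone carbon, C1 a ring carbon with two fluorines, and C7 and C8 are the doubly bonded ring carbons with the ethyl and ester groups.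

One level throughout, B3LYP-D3(BJ)/def2-SVP, geometries and harmonic frequencies included; 298.15 K, ideal gases at 1 atm each; in this class two molecules meet at the saddle point; each barrier is taken from the separated molecules. From electronic to Gibbs free energy a barrier adds three changes: zero-point energy, thermal enthalpy, and entropy times minus the temperature. +12.6 kcal/mol: that is the correction of this step, whose barrier is 3.9 kcal/mol in electronic energy and 16.5 kcal/mol in free energy. Taken alone the entropy term amounts to +12.5 kcal/mol; joining two freely moving molecules into one unit at the saddle point trades translation and rotation for vibration. Counted over 102 of the class's steps, the correction has a median of +12.4 kcal/mol; the middle four fifths reach from +10.4 kcal/mol to +14.0 kcal/mol; the step told here lies inside that range. With 12.4 kcal/mol added, the electronic barrier met the barrier in free energy within 2.0 kcal/mol in at least four of five counted steps; the same serves for a further step of the class. On this step the rule predicts 16.3 kcal/mol, the calculation finds 16.5 kcal/mol, 0.2 kcal/mol away, inside the margin.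

How often such an estimate holds was counted on some computed cases of the class; for further cases it may hold less often.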